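In `C1(=O)N(CCC/C1=C\c1ccc(cc1)Cl)Cc1ccc(cc1)C(N(c1c(N)cc(c[c:1]1)Br)C[CH:5]=[CH2:2])=O>>c1cc(ccc1CN1C(=O)/C(=C/c2ccc(cc2)Cl)CCC1)C(N1C[C@@H:5]([c:1]2cc(Br)cc(N)c21)[CH2:2])=O`, C1 is the ring carbon that carries the unpaired electron, and it stands next to the ring carbon bearing the amide nitrogen. That nitrogen also bears a carbonyl group and the allyl group, which reaches C5 through one methylene carbon and whose double bond joins C5 to the terminal C2. On the other side of the nitrogen-bearing carbon, the neighbouring ring carbon holds an amino group, and a bromine sits elsewhere on the same ring. What happens here is a closure of a five-membered ring by an aryl radical onto an allyl group. One bond forms, C5-C1, at the internal alkene carbon, and C2 stays outside the new ring. C2-C5 becomes single, and in the product the unpaired electron sits on C2. The product holds a new five-membered ring, fused to the ring that bears the bromine. The allyl double bond has C2-C5 measuring 1.32 Å at the reactant end of the path. What separates C5 from C1 at the transition state, and how far has the double bond stretched in that structure? The computation gives C5-C1 at 2.27 Å at the transition state, beside C2-C5 measuring 1.35 Å in the transition structure. The other side of this step shows a C5-C1 length of 1.52 Å at the end of the path, beside C2-C5 of length 1.48 Å in the path's last minimum. How high does the barrier lie, and where does the step lie in energy once the new ring stands? Here numbers mean gas-phase electronic energy, measured from the path's first minimum. A neural network potential named OrbMol v2 gave both energies and geometries. This step carries a barrier that comes to 4.9 kcal/mol. Its energy balance is a -30.2 kcal/mol reaction energy between the two end minima. The path was followed from one initial conformer. The potential was trained to match ωB97M-V in def2-TZVPD.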